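Question: which bonds change when the two molecules below react, and how high is the barrier of this step?

In `CC[C:1]#[N+:9][O-:8]` an ethyl group sits on C1, and C1 is joined by a triple bond to N9. N9 bears a formal positive charge and is joined by a single bond to O8, which bears a formal negative charge. This makes a chain of three reacting atoms, C1, N9 and O8, with a carbon at one end and an oxygen at the other. In `COC(=O)[C:3](Cl)=[CH2:7]` the double bond runs between C3 and C7. C3 carries a chlorine atom and a methyl ester group, while C7 is a methylene end with two hydrogens and no other group. The step as drawn is `CC[C:1]#[N+:9][O-:8].COC(=O)[C:3](Cl)=[CH2:7]>>CC[C:1]1=[N:9][O:8][CH2:7][C@:3]1(Cl)C(=O)OC`.

Reading the two sides atom by atom, C1-C3 forms, so the carbon with the ethyl group is joined to the carbon with the chlorine and the ester group. O8-C7 forms in the same step, so the oxygen end of the chain is joined to the methylene end. C3-C7 drops to a single bond. C1-N9 is drawn as a triple bond on the left and as a double bond on the right. N9-O8 is drawn as a single bond on both sides, and the formal charges on N9 and O8 are gone on the right. The product, `CC[C:1]1=[N:9][O:8][CH2:7][C@:3]1(Cl)C(=O)OC`, holds a five-membered ring that runs C1, N9, O8, C7, C3 and back to C1. The ethyl group stands on C1 outside that ring, and C3 is bonded to the chlorine, the ester carbon, C1 and C7. At the transition state the ester carbonyl group is s-trans to the reacting C3-C7 double bond, and the reacting atoms form a ring of five atoms.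

Each number in a solvent rests on single points at the gas-phase geometries, in electronic energy at B3LYP-D3(BJ)/def2-SVP, and is set against the gas phase; the barrier is counted from the complex of the two partners; up to 0.5 kcal/mol counts as about the same. The calculation gives this step a barrier of 15.9 kcal/mol in the gas phase. For acetonitrile, the conductor-like model raises the barrier by 0.5 kcal/mol; SMD raises it by 0.3 kcal/mol: both count as about the same as in the gas phase. For toluene, the conductor-like model raises the barrier by 0.2 kcal/mol; SMD raises it by 0.4 kcal/mol: both count as about the same as in the gas phase. Between the two solvents in the conductor-like model the barrier differs by 0.3 kcal/mol, which counts as about the same. Charges are IAO charges. The labelled atoms are C1, N9 and O8 of the three-atom chain and C3 and C7 of the double bond, and the bonds that change at them are C1-C3, O8-C7, C3-C7, C1-N9 and N9-O8; the last changes in its computed bond order, though it is drawn as a single bond on both sides. At the transition state the labelled atoms bear 0.14 e less charge, signs aside, than at the reactant end of the path. Take 100 steps computed alike whose labelled atoms bear over 0.10 e less charge, signs aside, at the transition state: acetonitrile in the conductor-like model lowers the barrier in 31 of them, leaves it about the same in 38 and raises it in 31; this step is among the 38 with about the same barrier; in SMD acetonitrile leaves this step's barrier about the same.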